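How high is the barrier for this step, `[Cl:4][c:5]1cc(cc2c1oc(N)n2)[C@H]1N(N=C(C1)c1ccccc1Br)C(C)=O.c1(cc[c:3]([O-:9])cc1)F>>c1cc(F)cc[c:3]1[O:9][c:5]1c2c(cc(c1)[C@@H]1CC(=NN1C(C)=O)c1ccccc1Br)nc(N)o2.[Cl-:4]`, and how long are the two changing bonds at its transition state?

To a forecaster who saw only these structures, the ring bearing the chlorine would be only mildly activated. It reasoned that the ring had no nitro or similar strongly withdrawing group ortho or para to the chlorine. It judged that the only help would come from inductive pull, chiefly from the neighbouring ring oxygen and the fused oxazole. It argued that the amino group and the ring oxygen would donate electrons and work against any negative charge on the ring. The forecaster expected no long-lived addition intermediate from so little help. It pictured a single transition state in which chloride would leave as the oxygen bonds. It thought the fluorine would weaken the phenoxide slightly, and that the attack would not be very exothermic in its early stages. It assumed that the two partners would be well bound to each other beforehand, and that giving up part of that binding would raise the barrier. It guessed a figure for the barrier on those points. At the saddle point it expected C5-Cl4 to be clearly stretched. It expected C5-O9 to be well developed but longer than a normal aryl ether bond.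

Keep those expectations in view, and let us go through the calculation one item at a time, so that you can see each answer beside its question.

What happens here is an attack of an anion at a halogen-bearing aromatic carbon. Look at the drawings with me before any number comes in. In the reactants Cl4 sits on ring carbon C5, and O9 carries the negative charge of the 4-fluorophenoxide, bonded to C3. In the products O9 bridges C5 and C3, and chloride stands alone as an anion. C5-O9 forms and C5-Cl4 breaks.

Both geometries and energies rest on a neural network potential, OrbMol v2. The measure is gas-phase electronic energy, from the complex of both partners.

For this step the calculation arrives at a barrier that comes to 21.0 kcal/mol. The blind forecast of 27.0 kcal/mol for the barrier proved 6.0 kcal/mol too high. Beside it belongs a reaction energy of -24.6 kcal/mol between the minima at either end, where the products lie together as one complex. The barrier counts from one conformer and arrangement of the partners, and a lower one may exist.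

Now to the bonds themselves. GFN2-xTB yielded charges and Wiberg bond orders. At the transition state the two bonds drawn as forming and breaking show a C5-O9 bond order of 0.47 at the transition state and a C5-Cl4 bond order of 0.87. O9 is bonded to C3 on the phenoxide ring, and there the optimised structure has a C3-O9 bond order of 1.19.

Then the distances, one bond at a time. For the new carbon-oxygen bond the calculation gives C5-O9 at 1.36 Å at the path's product end and a C5-O9 distance of 1.77 Å at the transition state. The forecast of 1.82 Å for C5-O9 was 0.05 Å too long. The carbon-chlorine bond comes next, with C5-Cl4 at 1.73 Å at the path's start and a C5-Cl4 distance of 1.81 Å at the saddle point. The guess of 2.10 Å for C5-Cl4 came out 0.29 Å too long. The potential aims to copy ωB97M-V/def2-TZVPD. The energy of the saddle point was lowered by three tenths of a kcal/mol, to match DFT on related steps.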